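Let us start where the forecaster starts, with nothing but the drawing on the board: `C=[C:7](C)[CH:1](O)[CH:5](C)[NH2:4]>>C/[CH:5]=[CH:1]/O.C=[C:7](C)[NH2:4]`. The forecaster thought at once of a four-centre shift. We can read the skeleton off the drawing ourselves. C7 is joined to C1, C1 to C5, and C5 carries the amino nitrogen N4. In the products N4 sits on C7, and the molecule has come apart into `C/[CH:5]=[CH:1]/O` and `C=[C:7](C)[NH2:4]`. So C7-N4 forms, C1-C7 breaks, C5-N4 breaks, and C1-C5 rises to a double bond. The reacting atoms C7, C1, C5 and N4 close a ring of four atoms at the transition state.

Now the reasoning toward the guesses. The forecaster argued that the orbitals of the breaking and forming sigma bonds could not overlap well in so small a ring. It reasoned that the alkene carbon would offer the nitrogen lone pair hardly anything to attack. The hydroxyl group on C1 was expected to help somewhat by supporting the developing enol double bond, and the methyl groups were expected to steady whatever positive character might develop on their carbons. The forecaster concluded that the climb should be that of a forbidden four-centre process. For the geometry, the forecaster pictured the nitrogen roughly equidistant from the carbon it leaves and the carbon it joins. The transition state was expected to be central, with both bonds to nitrogen stretched to comparable distances.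

We turn to the calculation, and we begin with geometry. Our starting minimum has C5-N4 measuring 1.46 Å at the reactant end of the path and C1-C7 measuring 1.52 Å. For the new bond, the optimised saddle point shows C7-N4 measuring 1.51 Å at the transition state. On this distance, the forecast of 2.05 Å for C7-N4 was 0.54 Å too long. For reference, the enamine fragment ends with C7-N4 measuring 1.38 Å at the product end of the path. The bond that nitrogen gives up comes next, and here we find C5-N4 measuring 1.97 Å at the transition state. The forecast of 2.10 Å for C5-N4 was 0.13 Å too long, which counts as a hit. The remaining breaking bond appears as C1-C7 measuring 1.76 Å.

What moves at the top of the path? The saddle point has a single imaginary frequency of 458i cm-1. Within that mode, of the stretching of the three forming and breaking bonds in the imaginary mode, C5-N4 makes up 78%, and of the stretching of the three forming and breaking bonds in the imaginary mode, C1-C7 makes up 20%.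

How far has each bond come? A word on definitions: charges are IAO charges and bond orders are Wiberg bond orders in the IAO basis, at B3LYP-D3(BJ)/def2-SVP. We find C7-N4 with a bond order of 0.90 at the transition state and C5-N4 with a bond order of 0.47. Counted as progress, C7-N4 has covered 76% of the way to its product bond order, while C5-N4 has covered 54% of the way to its product bond order. For the carbon-carbon bond, C1-C7 has covered 33% of the way to its product bond order. Across the set, the three forming and breaking bonds have made 54% of their change in bond order on average. As to where the saddle point lies along the path, the blind forecast that the transition state would be central holds: the transition state is central.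

Nitrogen itself is worth a glance on the board. It carries -0.56 e on N4 at the reactant end of the path and -0.39 e on N4 at the transition state.

That leaves the energies, and we fix the convention: energies are given in electronic energy at ωB97M-V/def2-TZVP//B3LYP-D3(BJ)/def2-SVP in the gas phase, unless something else is named, and a barrier is counted from the minimum at the reactant end of the path. Between the ends of the path the calculation finds a 10.0 kcal/mol reaction energy in electronic energy between the minima at the two ends of the path at ωB97M-V/def2-TZVP//B3LYP-D3(BJ)/def2-SVP in the gas phase. On the geometry's own functional we get a barrier of 71.3 kcal/mol in electronic energy above the minimum at the reactant end of the path at B3LYP-D3(BJ)/def2-SVP in the gas phase. A second functional returns a barrier of 78.2 kcal/mol in electronic energy above the minimum at the reactant end of the path at M06-2X/def2-TZVP//B3LYP-D3(BJ)/def2-SVP in the gas phase. Our reference value is a barrier of 77.2 kcal/mol in electronic energy above the minimum at the reactant end of the path at ωB97M-V/def2-TZVP//B3LYP-D3(BJ)/def2-SVP in the gas phase. For the height of the climb, the blind forecast of 56.0 kcal/mol for the barrier in electronic energy above the minimum at the reactant end of the path at ωB97M-V/def2-TZVP//B3LYP-D3(BJ)/def2-SVP in the gas phase was 21.2 kcal/mol too low.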